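Let us put the step on the board and read it slowly: `c1cc(/N=C2/C(=O)N(C[C:7]#[CH:5])c3ccccc23)cc(C(F)(F)F)c1.C([N:2]=[N+:6]=[N-:9])c1ccc(F)cc1>>c1cc(F)ccc1C[n:2]1[c:7]([cH:5][n:9][n:6]1)CN1c2ccccc2/C(C1=O)=N\c1cccc(C(F)(F)F)c1`.

The forecaster thought that the alkyne should sit out of conjugation with the imine system. It reasoned that the distant imine, carbonyl and trifluoromethylaryl groups should have little electronic effect on it. The forecaster was given the drawings, the changing bonds, the method and the questions, but no number. The forecaster judged that the methylene on the amide nitrogen should lower the alkyne's orbitals only slightly. It assumed that the fluorobenzyl azide should behave much like a simple alkyl azide. The forecaster concluded that the barrier should be that of an unactivated alkyne and azide pair. It reasoned that both partners should pay a large cost for bending.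

Two smaller items would add to that bill. The forecaster argued that the two aromatic partners should begin in close contact. It expected some of that contact to be lost at the reacting geometry, and it expected the barrier to go up a little with that loss. It also expected a small penalty from the two substituents standing next to each other in the triazole. The forecaster drew one figure for the barrier from these points.

The forecaster then turned to the forming bonds. It reasoned that the substituents on N2 and C7 should hinder their approach, so that C7-N2 should be the longer of the two. It expected the unhindered terminal pair, C5 and N9, to stand closer. It guessed a length for each bond.

Now we read the drawing for ourselves. The alkyne carbons are C5 and C7, and C5 carries the hydrogen. The azide chain runs N2, N6, N9, with N2 on the benzyl carbon. In the product, C5-N9 and C7-N2 are new bonds of the triazole ring.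

In kind, the step is a cycloaddition of an azide to a terminal alkyne that gives the 1,5-triazole.

The origin of both geometries and energies is OrbMol v2, a neural network potential. The potential was trained to match ωB97M-V with def2-TZVPD. Geometries and energies both include a correction from a small network trained on similar steps at the potential's target DFT level.

The scale is gas-phase electronic energy, from the complex of the two partners.

How high is the climb to the saddle point? The calculation arrives at a 25.5 kcal/mol barrier. The blind forecast of 25.0 kcal/mol for the barrier lies 0.5 kcal/mol under the calculated value. For the whole step we note a reaction energy that comes to -69.2 kcal/mol between the path's two minima. The start is one located arrangement of the partners, in one conformer, which need not be the lowest.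

Let us look at the saddle point itself. The charges and the Wiberg bond orders come from GFN2-xTB. On the forming side we write down a bond order of 0.31 for C5-N9 at the transition state and a bond order of 0.23 for C7-N2. The alkyne carbons show a bond order of 2.57 for C5-C7. Along the azide chain we find a bond order of 1.47 for N2-N6 and a bond order of 2.05 for N6-N9.

We come to the distances on the board. The triazole ring carries C5-N9 at 1.36 Å at the path's end, and the computed saddle point shows a C5-N9 distance of 2.06 Å at the saddle. The guess of 2.10 Å for C5-N9 is 0.04 Å longer than the calculated value. For the bond at the substituted carbon, the triazole ring carries a C7-N2 separation of 1.35 Å in the path's last minimum, and the computed saddle point has C7-N2 of length 2.20 Å in the transition structure. The forecast of 2.25 Å for C7-N2 is 0.05 Å longer than the calculated value.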